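Here is the step on my page: `c1(C[CH:5]=[CH2:9])ccc(c(OC)c1)OC(C1CCCCC1)=O.[C:1](c1ccc(F)cc1)#[N+:3][O-:8]>>c1(ccc(C[C@H:5]2[O:8][N:3]=[C:1](c3ccc(cc3)F)[CH2:9]2)cc1OC)OC(C1CCCCC1)=O`. This is a cycloaddition of a nitrile oxide to a terminal alkene.

The forecaster judged the alkene to be unactivated. The forecaster saw the structures, the bonds that change, the method and what was asked, but no number. The forecaster reasoned that the methylene spacer would isolate the double bond from the aromatic ring, so the electronic push should be modest. The forecaster assumed that the ester and methoxy groups would be too remote to act directly on the bonds that change. The forecaster reasoned that bending the nitrile oxide at C1 and N3 would be the main cost. The forecaster expected the large, flexible substrate to lie against the fluorophenyl ring. It reasoned that some of that contact would be lost at the transition state, and that the barrier should gain from this. The forecaster guessed one figure for the barrier from all that.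

Now I read the drawing myself. C9 is the terminal carbon of the alkene. C5 is the carbon that carries the methylene arm. C9-C1 forms. C5-O8 forms. C9-C5 turns into a single bond, and C1-N3 turns from a triple into a double bond. In the product a five-membered ring holds the oxygen and the nitrogen side by side.

Back to the forecaster on the lengths. The forecaster reasoned that a strongly exothermic step should leave both new bonds long at the transition state. It expected the carbon-carbon bond at the terminal carbon to be the shorter one. The forecaster argued that the oxygen end would interact in a more diffuse way, and that the more substituted C5 should hold C5-O8 back. It guessed one length for each of the two bonds.

I turn to the calculation. OrbMol v2 (a neural network potential) produced energies and structures. The potential was built to copy ωB97M-V with def2-TZVPD. A small network taught on similar steps at the potential's target DFT level corrected geometries and energies alike. Counting starts at the complex of both partners, in gas-phase electronic energy.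

I take the height of the barrier now. The calculation arrives at a barrier of 17.5 kcal/mol. The blind guess of 15.0 kcal/mol for the barrier was 2.5 kcal/mol too low. One arrangement and conformer of the partners was followed, and a lower one is not ruled out.

I note that and move on. For the whole step I write down a reaction energy that comes to -44.5 kcal/mol from the first minimum to the last.

Next I want the bonds themselves. GFN2-xTB provided charges and Wiberg bond orders. I look at the three old bonds. The optimised structure shows C9-C5 with a bond order of 1.69 at the transition state, C1-N3 with a bond order of 2.05 and N3-O8 with a bond order of 1.37. The two new bonds stand beside them, with C9-C1 with a bond order of 0.27 and C5-O8 with a bond order of 0.18.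

Now the lengths. For comparison I write down a C9-C1 distance of 1.51 Å in the path's last minimum and a C5-O8 distance of 1.45 Å at the path's end.

I turn to the transition state. The carbon-carbon bond comes up here, and the saddle point shows C9-C1 at 2.16 Å in the transition state. The forecast of 2.22 Å for C9-C1 proved 0.06 Å too long.

One new bond remains. Here I read a C5-O8 distance of 2.31 Å in the transition structure. The guess of 2.40 Å for C5-O8 proved 0.09 Å too long.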